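`Cl/[CH:6]=[CH:5]/[CH:7]=[CH2:9].O=C1CC[CH:4]=[C:3]1Br`

Before any energy is worth asking for, the ring in which the bonds change has to be clear. Six atoms make it up at the transition state: C6, C5, C7 and C9 of the diene `Cl/[CH:6]=[CH:5]/[CH:7]=[CH2:9]`, and C3 and C4 of the bromo enone `O=C1CC[CH:4]=[C:3]1Br`. C6 bears the chlorine, C9 is the methylene end, C3 bears the bromine and sits next to the carbonyl carbon, and C4 is the other alkene carbon of the five-membered ring.

What is open? The two molecules can meet in two orientations, and each orientation comes in an endo and an exo form. On the two meta paths C9-C3 forms and C6-C4 forms, as in `Cl/[CH:6]=[CH:5]/[CH:7]=[CH2:9].O=C1CC[CH:4]=[C:3]1Br>>O=C1CC[C@H:4]2[C@H:6](Cl)[CH:5]=[CH:7][CH2:9][C@@:3]12Br`. On the two ortho paths C9-C4 forms and C6-C3 forms, giving for the endo ortho case `O=C1CC[C@@H:4]2[CH2:9][CH:7]=[CH:5][C@H:6](Cl)[C@:3]12Br`. In all four, C7-C5 rises to a double bond, while C9-C7 drops to a single bond, as do C5-C6 and the alkene bond joining C3 to C4. How far have the new bonds come at each saddle point? Do the two of them move evenly? How high is each barrier, and does the reaction energy say anything about it?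

One convention is needed for the bonds: charges are IAO charges and bond orders are Wiberg bond orders in the IAO basis, at B3LYP-D3(BJ)/def2-SVP. I begin with the exo meta path, where on average the two forming bonds stand at 36% of their change in bond order at the transition state of the exo meta path, and the same structure shows a synchronicity of 0.83 at the transition state of the exo meta path. For the endo ortho path, on average the two forming bonds stand at 34% of their change in bond order at the transition state of the endo ortho path, with a synchronicity of 0.52 at the transition state of the endo ortho path. Which bond carries that unevenness? The bond orders say that at the transition state of the endo ortho path, C9-C4 is further along than C6-C3. Turning to the exo ortho path, on average the two forming bonds stand at 35% of their change in bond order at the transition state of the exo ortho path, beside a synchronicity of 0.57 at the transition state of the exo ortho path; here too C9-C4 is further along than C6-C3 at the transition state of the exo ortho path. Finally on average the two forming bonds stand at 36% of their change in bond order at the transition state of the endo meta path, the calculation gives a synchronicity of 0.77 at the transition state of the endo meta path, and at the transition state of the endo meta path, C9-C3 is less advanced than C6-C4. On the position of the saddle points, the transition state is early in all four paths.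

Does the charge on the methylene end tell the orientations apart? The calculation finds C9 with a charge of -0.24 e at the transition state of the exo meta path and C9 with a charge of -0.24 e at the transition state of the endo meta path. The ortho pair has C9 with a charge of -0.26 e at the transition state of the endo ortho path and C9 with a charge of -0.26 e at the transition state of the exo ortho path.

Now energies can be asked for, and they need a convention as well: the level is ωB97M-V/def2-TZVP//B3LYP-D3(BJ)/def2-SVP in the gas phase and the energies are given in electronic energy, unless something else is named; a barrier is counted from the separated molecules. The four paths share their starting molecules. Their barriers come out, in rising order of the barrier in electronic energy above the separated molecules at ωB97M-V/def2-TZVP//B3LYP-D3(BJ)/def2-SVP in the gas phase: the endo ortho path, 19.1 kcal/mol, and the endo meta path, 19.4 kcal/mol, about the same; the exo meta path, 21.5 kcal/mol, and the exo ortho path, 21.5 kcal/mol, about the same. The spread is a range of 2.4 kcal/mol between the lowest and the highest value of the barrier in electronic energy above the separated molecules at ωB97M-V/def2-TZVP//B3LYP-D3(BJ)/def2-SVP in the gas phase in the series. What does the exo form mean within the ortho orientation? In the computed numbers the barrier in electronic energy above the separated molecules at ωB97M-V/def2-TZVP//B3LYP-D3(BJ)/def2-SVP in the gas phase of the endo ortho path lies 2.4 kcal/mol below that of the exo ortho path.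

Does the reaction energy go along with the barrier here? Among the four paths, in two of the three pairs that differ in both, the lower barrier in electronic energy above the separated molecules at ωB97M-V/def2-TZVP//B3LYP-D3(BJ)/def2-SVP in the gas phase goes with the higher reaction energy between the separate, relaxed molecules of the two sides, in the other one with the lower: the two do not go one way together; in one further pair the barrier differs though the reaction energy does not. The four reaction energies stand, in rising order of the reaction energy in electronic energy between the separate, relaxed molecules of the two sides at ωB97M-V/def2-TZVP//B3LYP-D3(BJ)/def2-SVP in the gas phase: the exo meta path, -44.5 kcal/mol; the endo meta path, -43.1 kcal/mol; the exo ortho path, -41.7 kcal/mol, and the endo ortho path, -41.1 kcal/mol, about the same.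

A sceptic also asks what the barriers look like at the level of the geometries. There the endo ortho path has a 10.8 kcal/mol barrier in electronic energy above the separated molecules at B3LYP-D3(BJ)/def2-SVP in the gas phase on the endo ortho path. The endo meta path has a 12.5 kcal/mol barrier in electronic energy above the separated molecules at B3LYP-D3(BJ)/def2-SVP in the gas phase on the endo meta path.

That leaves the two endo paths side by side. By the calculation, the barrier in electronic energy above the separated molecules at ωB97M-V/def2-TZVP//B3LYP-D3(BJ)/def2-SVP in the gas phase of the endo ortho path and that of the endo meta path lie 0.3 kcal/mol apart, which counts as about the same. As for a verdict, the endo ortho path and the endo meta path lie too close to name a winner.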